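Which bonds have to be made and broken in `CC(C)[C:3]([C:4](C)=[O:1])=[C:2](C)[CH3:7]>>CC(C)/[C:3](=[C:4](\C)[OH:1])[C:2](C)=[CH2:7]`? H7-O1 has to form, and H7-C7 has to break.

The step drawn here, read from left to right, is a [1,5] sigmatropic shift of hydrogen from a methyl group, cis to the carbonyl group, to the oxygen of an enone or enal, giving a dienol.

What is the reactant? `C[C:4](=[O:1])[C:3](=[C:2](C)[CH3:7])C(C)C` is a ketone. Its carbonyl carbon C4 carries a methyl group and the oxygen O1, and a single bond joins C4 to C3. C3 bears an isopropyl group and is double-bonded to C2. C2 carries two methyl groups, and one of them is C7, the carbon that holds H7.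

Which other bonds change as drawn? C4-O1 drops to a single bond, C3-C4 rises to a double bond, C2-C3 drops to a single bond, and C7-C2 rises to a double bond.

What do the reacting atoms bear in `[CH2:7]=[C:2](C)/[C:3](=[C:4](/C)[OH:1])C(C)C`? O1 now bears the former H7 as a hydroxyl group on C4, and C7 is a methylene end on C2.

Counted from the reactant at its lowest located minimum: electronic energies, gas phase, geometries from B3LYP-D3(BJ)/def2-SVP throughout. This step's barrier reads 28.4 kcal/mol at B3LYP/def2-SVP and 28.2 kcal/mol at B3LYP-D3(BJ)/def2-SVP, a move by -0.2 kcal/mol. In its class the 225 steps computed alike have a median move of -0.3 kcal/mol; eight of ten of those steps lie between -0.6 kcal/mol and +0.2 kcal/mol: this step lies inside that span. The class's median move is small, -0.3 kcal/mol, so it is the allowance that counts; for a next step of this class computed alike, add the class's median to its barrier at B3LYP/def2-SVP and allow 0.5 kcal/mol either way for the barrier at B3LYP-D3(BJ)/def2-SVP: the sum lay that near in eight of ten or more of the steps counted. With no median added, this step's two barriers, 28.4 kcal/mol and 28.2 kcal/mol, are 0.2 kcal/mol apart; counting the median in, the sum is 28.1 kcal/mol, the distance 0.1 kcal/mol: within the allowance. This step is itself among the 225 steps counted.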